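Student: Here is the step, `o1[cH:4][cH:8][cH:2][cH:9]1.O=C[CH:3]=[CH2:7]>>O=C[C@@H:3]1[C@H:9]2O[C@H:4]([CH:8]=[CH:2]2)[CH2:7]1`. How high is its barrier, and what does its transition state look like?

Tutor: Let us go through it the way somebody would who had only the structures. On seeing them the forecaster reasoned that the oxygen-containing ring would give up some of its stabilisation on the way to the transition state, and that this would raise the barrier. The step drawn here, read from left to right, is a Diels-Alder reaction. Partner A is `[cH:2]1[cH:8][cH:4]o[cH:9]1`, which bears C2, C4, C8 and C9, and partner B is `[CH2:7]=[CH:3]C=O`, which bears C3 and C7.

Now read the drawing. Two bonds form, C4-C7 and C9-C3. C4 and C9 are the ring carbons joined to the oxygen, the formyl group stands on C3, and C7 is the methylene end of partner B. C8-C2 rises to a double bond, while C4-C8, C2-C9 and C7-C3 each drop to a single bond. The path in question is the endo one, with the formyl group s-cis to the C7-C3 double bond, and at its transition state the reacting atoms form a ring of six atoms.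

Back to the forecaster, who had three things to weigh for the barrier. The forecaster reasoned that partner B would be an activated, electron-poor partner, which should bring the barrier back down. It expected the joining of two molecules in the gas phase to carry an entropic penalty in free energy. The two forming bonds were expected to be unequal. The forecaster reasoned that C9-C3 would form more slowly and be the longer bond, with the formyl group on C3. It expected the unsubstituted C7 to bond to C4 at a shorter distance. The forecaster concluded that the transition state should lie in the middle of the path, since the bonds should still be long and the ring only partly pyramidalised.

Now the calculation, one question at a time. The saddle point has a single imaginary frequency of 372i cm-1. Take the forming bonds there. The optimised structure has C4-C7 at 1.84 Å at the transition state. The forecast of 2.15 Å for C4-C7 came out 0.31 Å too long. The other forming bond is C9-C3 at 2.59 Å. The forecast of 2.45 Å for C9-C3 came out 0.14 Å too short, which counts as a hit. The finished bonds stand as C4-C7 at 1.56 Å at the product end of the path and C9-C3 at 1.59 Å.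

How far have the bonds come? By bond order is meant the Wiberg bond order in the IAO basis, by charge the IAO charge, at B3LYP-D3(BJ)/def2-SVP. The saddle point carries C4-C7 with a bond order of 0.61 at the transition state and C9-C3 with a bond order of 0.22. Inside partner A the calculation shows C8-C2 with a bond order of 1.53, C4-C8 with a bond order of 1.22 and C2-C9 with a bond order of 1.37. C4-C7 stands at 62% of its change in bond order, and C9-C3 stands at 23% of its change in bond order. On average the two forming bonds stand at 43% of their change in bond order. The blind forecast that the transition state would be central holds: the saddle point is central.

Which of the two bonds gets there sooner? At the transition state, C4-C7 is further along than C9-C3, and along the path C4-C7 changes before C9-C3. In the motion across the saddle, of the stretching of the two forming bonds in the imaginary mode, C4-C7 makes up 81%. The path runs in one stage.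

How much charge crosses between the partners? Partner A has given up 0.23 e of charge at the transition state, and partner B has taken up 0.23 e of charge at the transition state. Which pair of orbitals lies closer? The gap from the HOMO of partner A to the LUMO of partner B at B3LYP-D3(BJ)/def2-SVP, 4.3 eV, is smaller than the gap from the HOMO of partner B to the LUMO of partner A at B3LYP-D3(BJ)/def2-SVP, 7.4 eV.

That leaves the energies, and here the question you began with gets its answer. The setting, unless another is named: free energy (harmonic, 1 atm), ωB97X-D/def2-SVP//B3LYP-D3(BJ)/def2-SVP, the gas phase, with a barrier measured from the separated molecules. Getting the partners into shape has a price. The electronic distortion energy of partner A at B3LYP-D3(BJ)/def2-SVP in the gas phase, 18.3 kcal/mol, is larger than that of partner B, 15.5 kcal/mol. The contact between them brings an electronic interaction energy of -21.0 kcal/mol between the two distorted partners at the transition state at B3LYP-D3(BJ)/def2-SVP in the gas phase. For the step as a whole the calculation has a reaction energy that comes to 3.2 kcal/mol in free energy (harmonic, 1 atm) between the separate, relaxed molecules of the two sides at ωB97X-D/def2-SVP//B3LYP-D3(BJ)/def2-SVP in the gas phase. Counted without thermal terms, the step shows a barrier that comes to 12.9 kcal/mol in electronic energy above the separated molecules at B3LYP-D3(BJ)/def2-SVP in the gas phase. And now the climb itself. On the geometries optimised at B3LYP-D3(BJ)/def2-SVP, the saddle point's and those of the minima on both sides, the barrier in free energy (harmonic, 1 atm) above the separated molecules in the gas phase comes to 26.9 kcal/mol at B3LYP-D3(BJ)/def2-SVP, 30.4 kcal/mol at B3LYP-D3(BJ)/def2-TZVP, 23.6 kcal/mol at PBE0-D3(BJ)/def2-SVP, 33.0 kcal/mol at ωB97X-D/def2-TZVP and 29.7 kcal/mol at ωB97X-D/def2-SVP. The blind forecast of 27.0 kcal/mol for the barrier in free energy (harmonic, 1 atm) above the separated molecules at ωB97X-D/def2-SVP//B3LYP-D3(BJ)/def2-SVP in the gas phase came out 2.7 kcal/mol too low.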